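`CC1(C)N=C(N)N=C(N)N1c1cccc([C:1](CCl)=[O:6])c1.[FeH2:4]<-1<-2(<-[NH:5](CC[P]1(C(C)C)C(C)C)CC[P:8]2(C(C)C)C(C)C)<-[C-]#[O+]`

The organic partner is a chloromethyl aryl ketone, whose carbonyl carbon C1 is bonded to O6, to a chloromethyl group and to a benzene ring; at the meta position that ring is bonded to a nitrogen of a six-membered triazine ring, which carries amino groups and a carbon bearing a pair of methyl groups, and the iron partner is a pincer dihydride: `CC1(C)N=C(N)N=C(N)N1c1cccc([C:1](CCl)=[O:6])c1.[FeH2:4]<-1<-2(<-[NH:5](CC[P]1(C(C)C)C(C)C)CC[P:8]2(C(C)C)C(C)C)<-[C-]#[O+]>>CC1(C)N=C(N)N=C(N)N1c1cccc([C@H:1](CCl)[O-:6])c1.[FeH+:4]<-1<-2(<-[P](C(C)C)(CC[NH:5]2CC[P:8]1(C(C)C)C(C)C)C(C)C)<-[C-]#[O+]`. What happens here is the shift of a hydride from a pincer complex of iron to a carbonyl group, as far as the ion pair. The two drawn molecules form a single complex at the start. In the starting complex Fe4 holds carbon monoxide and an amine pincer with two diisopropylphosphino arms. By the drawing, C1-H4a forms, and Fe4-H4a breaks. Both geometries and energies stem from a neural network potential, OrbMol v2. Read from the drawing, Fe4 holds the hydrogens H4a and H4b, N5 carries H5, and P8 belongs to one pincer arm.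

The forecaster had the structures, the type of step, the method and a remark on the start, and no number. The forecaster reasoned that H4b, lying across the metal from H4a, weakened the Fe4-H4a bond and made H4a strongly hydridic, while the phosphine arms and the amine kept the iron rich in electrons despite the carbon monoxide. C1 was judged quite electrophilic, with the chloromethyl group and the ring substituent both withdrawing electrons. The forecaster took H5 to stay on N5 and to hold O6 by a hydrogen bond as charge built up, which made the step purely outer-sphere and promised a modest saddle point, at some cost for bringing the ketone past the isopropyl groups. Parting charges in the gas phase was normally costly, the forecaster reasoned, but these ions remained in tight contact, and the alkoxide drew support from H5, the chlorine and the cationic iron. The forecaster also judged that a bond from carbon to hydrogen replaced a weak bond from metal to hydride, which placed the end only slightly uphill. It reasoned that a small barrier and a nearly thermoneutral step pointed to a saddle point somewhat early to central.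

The computed path runs as follows. OrbMol v2 imitates ωB97M-V/def2-TZVPD, and a small network trained at that level on similar steps corrected the electronic energies. All three points were computed with paired spins, as a singlet. Gas-phase electronic energy is meant, counted from the starting minimum. The step passes over an activation barrier of 7.0 kcal/mol. A single conformer and arrangement of the partners was followed, and a lower one may exist. The forecast of 9.0 kcal/mol for the barrier turned out 2.0 kcal/mol too high. Counted from the start, the final form is 1.4 kcal/mol higher, and the guess for the end minus the start, 3.0 kcal/mol, proved 1.6 kcal/mol too high. The ion pair then faces 5.6 kcal/mol for the reverse step. Electronic energies hold no zero-point energy, and a hydrogen moves in this step.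

The geometry comes next. C1-H4a stands at 1.65 Å at the saddle, and for C1-H4a at the saddle the forecast came to 1.70 Å, 0.05 Å too long. Fe4-H4a reads 1.68 Å at the saddle, and for Fe4-H4a at the saddle the guess, 1.68 Å, equals what was computed. At the transition state O6···H5 is 2.21 Å, while at the saddle point N5-H5 stands at 1.02 Å. O6-C1 is 1.24 Å at the transition state, and Fe4-H4b stands at 1.53 Å at the saddle. Fe4-N5 stands at 2.07 Å at the saddle, and at the transition state Fe4-P8 stands at 2.21 Å. The step ends at an ion pair, in which O6 is held by H5 on N5. The drawing leaves it out, but at the end H4a is still held by Fe4 as well. No bond lengths are given for the start and the end, as too few were checked. The other steps of the cycle were not computed.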